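What do the drawn structures alone tell us? The dipole `CC(=O)[N-:2][N+:6](C)=[CH2:9]` carries an acetyl group on the anionic N2, a methyl group on the cationic N6, and ends in the methylene carbon C9. The alkyne `CC(=O)[C:4]#[CH:5]` bears an acetyl group on C4, and C5 carries only a hydrogen. In the product `CC(=O)[N:2]1[N:6](C)[CH2:9][CH:5]=[C:4]1C(C)=O` C9-C5 forms and N2-C4 forms, so a five-membered ring closes.

How high should the climb be? The forecaster mistakenly reasoned that C9 is the nucleophilic end of the dipole and that the acetyl group makes N2 the weaker one, whereas in an azomethine imine the nucleophilic end is the terminal nitrogen, here N2. It reasoned that the acetyl group on C4 makes C5 the electrophilic end of the alkyne, so that, on its mistaken view of the dipole, this pairing of C9 with C5 should be the electronically easy one. The forecaster thought that the acetyl group on N2 would steady the dipole and add to the barrier, but that the activated alkyne should compensate. For the reaction energy the forecaster argued that trading pi bonds for two sigma bonds and removing the charge separation should release much energy, though the steadied dipole would trim it.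

Before any number, a convention has to be fixed: the level is ωB97M-V/def2-TZVP//B3LYP-D3(BJ)/def2-SVP in the gas phase and the energies are given in electronic energy, unless something else is named; a barrier is counted from the separated molecules. The saddle point then stands at a barrier of 8.7 kcal/mol in electronic energy above the separated molecules at ωB97M-V/def2-TZVP//B3LYP-D3(BJ)/def2-SVP in the gas phase. On the height of the climb, the blind forecast of 14.0 kcal/mol for the barrier in electronic energy above the separated molecules at ωB97M-V/def2-TZVP//B3LYP-D3(BJ)/def2-SVP in the gas phase was 5.3 kcal/mol too high. The blind forecast of -42.0 kcal/mol for the reaction energy in electronic energy between the separate, relaxed molecules of the two sides at ωB97M-V/def2-TZVP//B3LYP-D3(BJ)/def2-SVP in the gas phase was 24.2 kcal/mol too high.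

Which kind of energy is meant? Going from electronic energy to electronic energy with zero-point energy at B3LYP-D3(BJ)/def2-SVP in the gas phase raises the barrier, counted from the separated molecules, by 1.2 kcal/mol. Next, going from electronic energy to enthalpy at B3LYP-D3(BJ)/def2-SVP in the gas phase moves the barrier, counted from the separated molecules, by 0.7 kcal/mol, which counts as about the same. The free energy of activation is the free-energy difference between the saddle point and the starting molecules, thermal and entropic terms included, and it is the quantity that enters a rate. Here going from electronic energy to free energy (harmonic, 1 atm) at B3LYP-D3(BJ)/def2-SVP in the gas phase raises the barrier, counted from the separated molecules, by 14.4 kcal/mol. With the other treatment of the low modes the calculation arrives at a barrier of 23.5 kcal/mol in free energy (low modes after Grimme, 1 atm) above the separated molecules at ωB97M-V/def2-TZVP//B3LYP-D3(BJ)/def2-SVP in the gas phase. A change of standard state leaves a barrier of 21.6 kcal/mol in free energy (low modes after Grimme, 1 M) above the separated molecules at ωB97M-V/def2-TZVP//B3LYP-D3(BJ)/def2-SVP in the gas phase.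

And what does the choice of level do on the same geometries? The answer is that with the saddle point and the minima on both sides kept as optimised at B3LYP-D3(BJ)/def2-SVP, the barrier in electronic energy above the separated molecules in the gas phase comes to 1.7 kcal/mol at B3LYP-D3(BJ)/def2-SVP, 1.0 kcal/mol at B3LYP-D3(BJ)/6-31G(d), 5.5 kcal/mol at B3LYP-D3(BJ)/def2-TZVP, 6.9 kcal/mol at M06-2X/6-311+G(d,p) and 8.7 kcal/mol at ωB97M-V/def2-TZVP.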